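Two bonds have to be made in `Fc1cccc([N:2]=[N+:9]=[N-:3])c1.C[C:1](CC#N)=[CH2:5]>>C[C@@:1]1(CC#N)[N:3]=[N:9][N:2](c2cccc(F)c2)[CH2:5]1`: N2-C5 and N3-C1. The alkene bond C5-C1 drops to a single bond, and N2-N9 drops to a single bond as well; in both drawings a double bond joins N3 to N9. The fluorine on the aromatic ring and the cyano group are drawn the same on both sides. Two separate molecules stand on the left of the arrow and one on the right.

On the azide, `Fc1cccc([N:2]=[N+:9]=[N-:3])c1`, N2 is the nitrogen that carries the aromatic ring, N3 is the terminal nitrogen with the formal negative charge, and N9 between them holds the formal positive charge. On the alkene, `C[C:1](CC#N)=[CH2:5]`, C5 is the methylene end, and C1 carries the methyl group and the cyanomethyl group. So N2 ends up joined to the methylene carbon C5, and N3 to the substituted carbon C1.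

In the drawn product, `C[C@@:1]1(CC#N)[N:3]=[N:9][N:2](c2cccc(F)c2)[CH2:5]1`, C1, N3, N9, N2 and C5 make a ring of five atoms, and the formal charges of the azide are gone. N2 has three neighbours there: a carbon of the aromatic ring, N9 and C5. N3 has two: N9 and C1. C5 keeps its two hydrogens, and C1 has four different neighbours: the methyl group, the cyanomethyl group, N3 and C5.

The step drawn here, read from left to right, is a 1,3-dipolar cycloaddition of an azide to an alkene. Along the path the bonds change in one stage.

Now the path. The setting, unless another is named: electronic energy, B3LYP-D3(BJ)/def2-SVP, the gas phase, with a barrier measured from the complex of the two partners. By bond order is meant the Wiberg bond order in the IAO basis. The pairs to look at are N2 with C5 and N3 with C1. 4% of the way along the stretch of the path in which the bonds change, the electronic energy at B3LYP-D3(BJ)/def2-SVP in the gas phase lies 11.9 kcal/mol above the complex of the two partners; N2-C5 measures 2.48 Å (bond order 0.06), N3-C1 measures 2.57 Å (0.05).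

Where does the transition state lie? The transition state lies at 43% of the stretch of the path in which the bonds change.

How high does that saddle point stand? The calculation finds a barrier that comes to 21.2 kcal/mol above the complex of the two partners, in electronic energy at B3LYP-D3(BJ)/def2-SVP in the gas phase. Beside it stands a barrier that comes to 25.5 kcal/mol above the complex of the two partners, in electronic energy at ωB97M-V/def2-TZVP//B3LYP-D3(BJ)/def2-SVP in the gas phase.

How far along their change in bond order do N2-C5 and N3-C1 stand at the transition state? At the transition state the two forming bonds stand, on average, at 36% of their change in bond order; under 40% counts as early and over 60% as late, so it is early; the per cent of the stretch measures something else, the place on the way.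

Then come the same pairs again, N2 with C5 and N3 with C1. 77% of the way along the stretch of the path in which the bonds change, the electronic energy at B3LYP-D3(BJ)/def2-SVP in the gas phase lies 7.1 kcal/mol above the complex of the two partners; N2-C5 measures 1.79 Å (bond order 0.75), N3-C1 measures 1.78 Å (0.75). The point at 77% of that stretch is not the path's end: its energy stands 28.0 kcal/mol above the minimum at the product end of the path. The step has a reaction energy of -20.9 kcal/mol between the minima at the two ends of the path, in electronic energy at B3LYP-D3(BJ)/def2-SVP in the gas phase.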